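Look first at the reacting atoms in `COC(=O)[N-:6][N+:7](C)=[CH2:3].c1cncc([C:2]#[CH:5])c1>>COC(=O)[N:6]1[N:7](C)[CH2:3][C:2](c2cccnc2)=[CH:5]1`. In the left-hand molecule N6 carries a formal negative charge and a methoxycarbonyl group, and its neighbour N7 carries a formal positive charge and a methyl group. N7 is doubly bonded to C3, a methylene end that bears no other substituent. In the alkyne, C2 bears a pyridyl group, whereas C5 is the terminal carbon and bears one hydrogen.

The step drawn here, read from left to right, is a 1,3-dipolar cycloaddition of an azomethine imine to an alkyne. Two new bonds are drawn, C3-C2 and N6-C5. C3-N7 drops to a single bond. C2-C5, triple in the alkyne, is double in the product. The product as drawn holds a five-membered ring with two adjacent nitrogens and one carbon-carbon double bond, and the formal charges are gone.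

The drawings fix the two ends of the path and say nothing about the energy between them. That energy can be quoted in several ways for one and the same saddle point. From which starting point is the climb counted, the separated molecules or the complex that they form? And what becomes of the number when the same geometries are taken to other levels of theory?

Here the level is ωB97M-V/def2-TZVP//B3LYP-D3(BJ)/def2-SVP in the gas phase, energies are told in electronic energy and a barrier is measured from the separated molecules, save where something else is named. The saddle point of this step has a barrier of 9.1 kcal/mol in electronic energy above the separated molecules at ωB97M-V/def2-TZVP//B3LYP-D3(BJ)/def2-SVP in the gas phase. The two partners also form a complex at the reactant end of the path, and this minimum is a starting point of its own. From that minimum the saddle point has a barrier of 16.1 kcal/mol in electronic energy above the complex of the two partners at ωB97M-V/def2-TZVP//B3LYP-D3(BJ)/def2-SVP in the gas phase. The structure at the top is one and the same in both numbers, and the zero alone differs.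

How far apart do the two zeros lie at the level where the geometries were optimised? Counted from the complex of the two partners the barrier in electronic energy at B3LYP-D3(BJ)/def2-SVP in the gas phase is 9.2 kcal/mol higher than counted from the separated molecules. One caution: in a basis of this size each partner borrows the other's basis functions once the two are close, which lowers the complex and the transition state by a few kcal/mol against the separated molecules (basis-set superposition).

The second question keeps every structure in place and changes only the method applied to it. The barrier in electronic energy above the separated molecules in the gas phase, always with the saddle point and the minima on both sides as optimised at B3LYP-D3(BJ)/def2-SVP, comes to 5.4 kcal/mol at B3LYP-D3(BJ)/def2-SVP, 13.6 kcal/mol at B3LYP/6-31G(d), 9.0 kcal/mol at B3LYP-D3(BJ)/def2-TZVP, 11.3 kcal/mol at ωB97X-D/def2-TZVP and 9.1 kcal/mol at ωB97M-V/def2-TZVP. Set against the geometry's own level, one comparison changes the basis set and leaves out the dispersion term: from B3LYP-D3(BJ)/def2-SVP to B3LYP/6-31G(d)//B3LYP-D3(BJ)/def2-SVP the barrier, counted from the separated molecules, rises by 8.2 kcal/mol; both barriers are in electronic energy in the gas phase. A second comparison keeps the functional: from B3LYP-D3(BJ)/def2-SVP to B3LYP-D3(BJ)/def2-TZVP//B3LYP-D3(BJ)/def2-SVP the barrier, counted from the separated molecules, rises by 3.6 kcal/mol; both barriers are in electronic energy in the gas phase. A third comparison changes the functional and the basis set: from B3LYP-D3(BJ)/def2-SVP to ωB97X-D/def2-TZVP//B3LYP-D3(BJ)/def2-SVP the barrier, counted from the separated molecules, rises by 5.9 kcal/mol; both barriers are in electronic energy in the gas phase.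

The step has a reaction energy of -55.9 kcal/mol in electronic energy between the minima at the two ends of the path at ωB97M-V/def2-TZVP//B3LYP-D3(BJ)/def2-SVP in the gas phase. The same path shows a reaction energy of -56.3 kcal/mol in electronic energy between the minima at the two ends of the path at B3LYP-D3(BJ)/def2-SVP in the gas phase.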